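On the ketene side, `O=[C:6]=[CH:3]Br`, C3 carries a bromine and one hydrogen and is bonded to C6, the central ketene carbon, which holds the terminal oxygen. On the aldehyde side, `C1COC([CH:1]=[O:7])O1`, C1 is the formyl carbon, doubly bonded to O7, and its neighbour is the acetal carbon of a five-membered dioxolane ring. The product is `O=[C:6]1[C@H:3](Br)[C@H:1](C2OCCO2)[O:7]1`, a four-membered ring with the bromine on one ring carbon and the dioxolane on the next. Two bonds form: C3-C1 and C6-O7. C3-C6 drops to a single bond, and C1-O7 drops to a single bond.

The saddle point and the minima on both sides were optimised at B3LYP-D3(BJ)/def2-SVP in the gas phase, and every other level in these notes is a single point on those geometries. What does going from the geometry's own level to each of the others do to the barrier? And how high is the barrier at each one? Barriers are counted from the separated molecules; unless something else is named they are given in electronic energy, in the gas phase, at B3LYP-D3(BJ)/def2-SVP.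

I take the levels one functional after another, and within a functional one basis set after another. Opening with the family of the geometry's own level, in electronic energy in the gas phase, the change from B3LYP-D3(BJ)/def2-SVP to B3LYP/6-31G(d)//B3LYP-D3(BJ)/def2-SVP raises the barrier, counted from the separated molecules, by 7.0 kcal/mol. Still in that family, in electronic energy in the gas phase, the change from B3LYP-D3(BJ)/def2-SVP to B3LYP-D3(BJ)/def2-TZVP//B3LYP-D3(BJ)/def2-SVP raises the barrier, counted from the separated molecules, by 3.7 kcal/mol. On to the next functional, in electronic energy in the gas phase, the change from B3LYP-D3(BJ)/def2-SVP to M06-2X/6-31G(d)//B3LYP-D3(BJ)/def2-SVP raises the barrier, counted from the separated molecules, by 2.8 kcal/mol. With its other basis set, in electronic energy in the gas phase, the change from B3LYP-D3(BJ)/def2-SVP to M06-2X/def2-TZVP//B3LYP-D3(BJ)/def2-SVP raises the barrier, counted from the separated molecules, by 6.3 kcal/mol. Last of all, in electronic energy in the gas phase, the change from B3LYP-D3(BJ)/def2-SVP to ωB97M-V/def2-TZVP//B3LYP-D3(BJ)/def2-SVP raises the barrier, counted from the separated molecules, by 5.0 kcal/mol.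

Now the barriers themselves, in that same order of levels. Keeping the structures of the saddle point and of the minima on both sides as B3LYP-D3(BJ)/def2-SVP gave them, the barrier in electronic energy above the separated molecules in the gas phase is 11.6 kcal/mol at B3LYP-D3(BJ)/def2-SVP, 18.6 kcal/mol at B3LYP/6-31G(d), 15.3 kcal/mol at B3LYP-D3(BJ)/def2-TZVP, 14.4 kcal/mol at M06-2X/6-31G(d), 17.8 kcal/mol at M06-2X/def2-TZVP and 16.6 kcal/mol at ωB97M-V/def2-TZVP.

The reaction energies get their own note, starting with the geometry's own level. The step comes out with a -40.3 kcal/mol reaction energy in electronic energy between the separate, relaxed molecules of the two sides at B3LYP-D3(BJ)/def2-SVP in the gas phase. The two other levels of that family give a -35.0 kcal/mol reaction energy in electronic energy between the separate, relaxed molecules of the two sides at B3LYP/6-31G(d)//B3LYP-D3(BJ)/def2-SVP in the gas phase and a -33.4 kcal/mol reaction energy in electronic energy between the separate, relaxed molecules of the two sides at B3LYP-D3(BJ)/def2-TZVP//B3LYP-D3(BJ)/def2-SVP in the gas phase. The next pair gives a -45.5 kcal/mol reaction energy in electronic energy between the separate, relaxed molecules of the two sides at M06-2X/6-31G(d)//B3LYP-D3(BJ)/def2-SVP in the gas phase and a -38.8 kcal/mol reaction energy in electronic energy between the separate, relaxed molecules of the two sides at M06-2X/def2-TZVP//B3LYP-D3(BJ)/def2-SVP in the gas phase. The final entry in my notes is a -40.2 kcal/mol reaction energy in electronic energy between the separate, relaxed molecules of the two sides at ωB97M-V/def2-TZVP//B3LYP-D3(BJ)/def2-SVP in the gas phase.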